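The 4-fluorophenyl member: `C[N+:4](C)([O-:9])[CH2:7]/[CH:1]=[CH:8]/c1ccc(F)cc1>>C[N:4](C)[O:9][C@H:8](c1ccc(F)cc1)[CH:1]=[CH2:7]`. The cyclopropyl member: `C[N+:4](C)([O-:9])[CH2:7]/[CH:1]=[CH:8]/C1CC1>>C[N:4](C)[O:9][C@@H:8](C1CC1)[CH:1]=[CH2:7]`.

The pair shown is made of two reactions of a single class: each time, from left to right as drawn, a [2,3]-Meisenheimer rearrangement of an allylic amine oxide.

Both reactions share one frame: a nitrogen, N4, bearing two methyl groups and the oxygen O9, and a three-carbon chain, C7, C1 and C8. On the left-hand side stands the amine oxide, with a positive formal charge on N4 and a negative one on O9. There C7 is a methylene bonded to N4, and C1 and C8 share the double bond. On the right-hand side stands an uncharged molecule in which O9 links N4 to C8, and the chain ends in a terminal methylene, C7. The right-hand side has a new bond, C8-O9, and C7-N4 is gone. C1-C7 rises to a double bond, and C8-C1 drops to a single bond.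

The one change between the members is the group on C8: a 4-fluorophenyl group in the 4-fluorophenyl member, a cyclopropyl group in the cyclopropyl member. On both sides that group is bonded directly to C8, an atom whose bonds change. On the left-hand side it stands at one end of the double bond; on the right-hand side it stands on the carbon bearing O9. The 4-fluorophenyl group is a six-membered carbon ring with the fluorine on the ring carbon opposite the point of attachment. The cyclopropyl group is a three-membered carbon ring.

Reactants and products keep their gas-phase structures, and the solvent model is applied to these in a single-point calculation; which member has the lower, that is the more negative, reaction energy is said only for differences above 1.0 kcal/mol; what is compared throughout is the electronic reaction energy at B3LYP-D3(BJ)/def2-SVP; either member's reaction energy is a difference between the reactant and the product, each at its lowest located minimum: right-hand side less left-hand side. The 4-fluorophenyl member has a reaction energy of -12.4 kcal/mol in the gas phase, the cyclopropyl member one of -14.2 kcal/mol: a difference of 1.8 kcal/mol, and the cyclopropyl member lies lower. Taken in a conductor-like polarizable continuum model of toluene, the reaction energy is -8.3 kcal/mol in the 4-fluorophenyl member's case and -10.7 kcal/mol in the cyclopropyl member's; the cyclopropyl member's reaction energy is the lower of the two, by 2.4 kcal/mol. Subtracting the 4-fluorophenyl member's reaction energy from the cyclopropyl member's gives the energy of a formal exchange: the cyclopropyl member's reaction forwards, the 4-fluorophenyl member's backwards. As the medium changes, the 4-fluorophenyl member's reaction energy shifts by +4.1 kcal/mol, the cyclopropyl member's by +3.5 kcal/mol; that takes the difference from -1.8 kcal/mol to -2.4 kcal/mol: a change of 0.6 kcal/mol. In this class, where 128 pairs of 81 reactions are counted, this change of medium shifts a reaction energy by 3.6 kcal/mol and the difference within a pair by 0.4 kcal/mol, median sizes; in eight pairs out of ten the difference changes by at most 0.7 kcal/mol; a lower member can be named in the gas phase in 81 pairs: in the conductor-like model of toluene the same member is lower in 77, the other in none, and the call is too close in 4; the pairs counted for the class include this pair. If a further pair from the class is to be judged, take the difference as it stands in the gas phase and use that value in the conductor-like model of toluene: eight pairs out of ten stay within 0.7 kcal/mol; the lower member stays the lower in 77 of 81 pairs that can be ranked; for a single reaction energy the median shift is 3.6 kcal/mol: at least twice a difference's 0.4 kcal/mol; the 0.7 kcal/mol reflects how the differences scatter, not how accurate the continuum model is. Held against that rule, this pair's difference changes by 0.6 kcal/mol, within the rule's 0.7 kcal/mol; the ranking is the same both times: the cyclopropyl member lies lower in the gas phase and in the conductor-like model of toluene.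

How often such an estimate holds was counted on some computed cases of the class; for further cases it may hold less often.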